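Question: how high is the barrier of the step below, and how does that number move with the method and the medium?

In `C[Si](C)(C)[C:1]1=[CH:8][C@@H:7](C)[S:6](=O)(=O)[CH2:9]1`, the trimethylsilyl group sits on C1 and a methyl group sits on C7. C1 carries the ring double bond to C8, and C9 is a plain methylene next to C1. Sulfur S6 carries two oxygens and is bonded to both C7 and C9. The reactant is a five-membered ring.

The step as drawn is `C[Si](C)(C)[C:1]1=[CH:8][C@@H:7](C)[S:6](=O)(=O)[CH2:9]1>>C[Si](C)(C)[C:1](/[CH:8]=[CH:7]\C)=[CH2:9].O=[S:6]=O`. As drawn, from left to right, this step is a cheletropic loss of sulfur dioxide from a 3-sulfolene to a diene.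

Read from the drawing, C7-S6 and C9-S6 break, and S6 leaves with its two oxygens. C7-C8 rises to a double bond, C1-C9 rises to a double bond, and C8-C1 drops to a single bond.

The forecaster reasoned that the cost of breaking two carbon-sulfur bonds at once would set the barrier. It judged that both substituents should matter only mildly. The good leaving ability of sulfur dioxide was thought to ease the cost. For the energy of the whole step, the forecaster argued that the lost carbon-sulfur bonds would be roughly balanced by the conjugated diene and the sulfur-oxygen bonding gained in free sulfur dioxide. It concluded that the step should be slightly endothermic.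

For the numbers that now answer this, energies are given in electronic energy at ωB97M-V/def2-TZVP//B3LYP-D3(BJ)/def2-SVP in the gas phase, unless something else is named, and a barrier is counted from the reactant at its lowest located minimum. The saddle point stands at a barrier of 39.4 kcal/mol in electronic energy above the reactant at its lowest located minimum at ωB97M-V/def2-TZVP//B3LYP-D3(BJ)/def2-SVP in the gas phase. Concerning the height of this climb, the blind forecast of 36.0 kcal/mol for the barrier in electronic energy above the reactant at its lowest located minimum at ωB97M-V/def2-TZVP//B3LYP-D3(BJ)/def2-SVP in the gas phase lies 3.4 kcal/mol under the calculated value.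

The same saddle point can be valued by several methods. Keeping the structures of the saddle point and of the minima on both sides as B3LYP-D3(BJ)/def2-SVP gave them, the barrier in electronic energy above the reactant at its lowest located minimum in the gas phase is 23.7 kcal/mol at B3LYP-D3(BJ)/def2-SVP, 27.2 kcal/mol at B3LYP-D3(BJ)/6-31G(d), 38.0 kcal/mol at PBE0-D3(BJ)/def2-TZVP, 33.4 kcal/mol at ωB97X-D/def2-SVP and 39.4 kcal/mol at ωB97M-V/def2-TZVP.

Each of these gaps can also be read as a shift. In electronic energy in the gas phase, the change from B3LYP-D3(BJ)/def2-SVP to B3LYP-D3(BJ)/6-31G(d)//B3LYP-D3(BJ)/def2-SVP raises the barrier, counted from the reactant at its lowest located minimum, by 3.5 kcal/mol. In the same way, in electronic energy in the gas phase, the change from B3LYP-D3(BJ)/def2-SVP to ωB97X-D/def2-SVP//B3LYP-D3(BJ)/def2-SVP raises the barrier, counted from the reactant at its lowest located minimum, by 9.7 kcal/mol. Likewise, in electronic energy in the gas phase, the change from B3LYP-D3(BJ)/def2-SVP to PBE0-D3(BJ)/def2-TZVP//B3LYP-D3(BJ)/def2-SVP raises the barrier, counted from the reactant at its lowest located minimum, by 14.3 kcal/mol.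

A continuum around the molecule is the last thing varied, and two solvents are on hand. Going from the gas phase to a conductor-like polarizable continuum model of acetonitrile at B3LYP-D3(BJ)/def2-SVP, in electronic energy, raises the barrier, counted from the reactant at its lowest located minimum, by 1.9 kcal/mol, and going from the gas phase to the SMD (solvation model based on density) continuum model of acetonitrile at B3LYP-D3(BJ)/def2-SVP, in electronic energy, raises the barrier, counted from the reactant at its lowest located minimum, by 1.8 kcal/mol. For the other solvent, going from the gas phase to a conductor-like polarizable continuum model of toluene at B3LYP-D3(BJ)/def2-SVP, in electronic energy, raises the barrier, counted from the reactant at its lowest located minimum, by 1.1 kcal/mol, and going from the gas phase to the SMD (solvation model based on density) continuum model of toluene at B3LYP-D3(BJ)/def2-SVP, in electronic energy, raises the barrier, counted from the reactant at its lowest located minimum, by 1.1 kcal/mol.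

That leaves the place where the step leads. The path ends with a 17.9 kcal/mol reaction energy in electronic energy between the minima at the two ends of the path at ωB97M-V/def2-TZVP//B3LYP-D3(BJ)/def2-SVP in the gas phase. The same minima show a 3.3 kcal/mol reaction energy in electronic energy between the minima at the two ends of the path at B3LYP-D3(BJ)/def2-SVP in the gas phase. The calculation also yields a 22.3 kcal/mol reaction energy in electronic energy between the separate, relaxed molecules of the two sides at ωB97M-V/def2-TZVP//B3LYP-D3(BJ)/def2-SVP in the gas phase. The blind forecast of 4.0 kcal/mol for the reaction energy in electronic energy between the separate, relaxed molecules of the two sides at ωB97M-V/def2-TZVP//B3LYP-D3(BJ)/def2-SVP in the gas phase lies 18.3 kcal/mol under the calculated value.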